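`Clc1ccc([N:6]=[N+:8]=[N-:4])cc1.COC[CH:5]=[CH2:7]>>COC[C@@H:5]1[N:6](c2ccc(Cl)cc2)[N:8]=[N:4][CH2:7]1`

`CC(C)(C)[N:6]=[N+:8]=[N-:4].COC[CH:5]=[CH2:7]>>COC[C@H:5]1[N:6](C(C)(C)C)[N:8]=[N:4][CH2:7]1`

The two reactions shown share their class: either one, taken from left to right as drawn, is a 1,3-dipolar cycloaddition of an azide to an alkene.

Both members share their alkene: C5 carries the methoxymethyl group, C7 is the methylene end, and a double bond joins the two. On each left-hand side this alkene stands beside an azide, a chain of three nitrogens in which N6 is the substituted end, N8 the middle atom and N4 the bare end. Each right-hand side is one molecule, built on a five-membered ring of C5, N6, N8, N4 and C7.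

Two bonds form in both reactions: N6-C5 and N4-C7. Each atom that is linked on the left-hand side stays linked on the right-hand side, and no connection is gone. C5-C7 drops to a single bond, and N6-N8 drops to a single bond.

The one group that is changed is the substituent on N6: a 4-chlorophenyl group in the 4-chlorophenyl member, a tert-butyl group in the tert-butyl member. On each side it is bonded directly to an atom whose bonds change. On the left-hand side that atom is the substituted end of the azide chain; on the right-hand side it is the ring nitrogen N6, bonded to C5 and N8. The 4-chlorophenyl group is attached through a carbon of its benzene ring, with the chlorine on the opposite ring carbon; the tert-butyl group is attached through its central carbon.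

The same structures, those optimised at B3LYP-D3(BJ)/def2-SVP, are used at both levels; the reaction energies compared are electronic ones, for the gas phase; which member has the lower, that is the more negative, reaction energy is said only for differences above 1.0 kcal/mol; for both members the reaction energy is taken between the separate, relaxed molecules of the two sides, right-hand side less left-hand side. At B3LYP-D3(BJ)/def2-SVP the 4-chlorophenyl member shows a reaction energy of -29.7 kcal/mol, the tert-butyl member one of -28.1 kcal/mol: the 4-chlorophenyl member is lower in reaction energy by 1.6 kcal/mol. At B3LYP-D3(BJ)/def2-TZVP the reaction energy of the 4-chlorophenyl member is -22.9 kcal/mol and that of the tert-butyl member -19.7 kcal/mol; the two differ by 3.2 kcal/mol, with the 4-chlorophenyl member the lower. The tert-butyl member's reaction energy less the 4-chlorophenyl member's equals the energy of an exchange on paper, in which the tert-butyl member's reaction runs forwards and the 4-chlorophenyl member's backwards. From B3LYP-D3(BJ)/def2-SVP to B3LYP-D3(BJ)/def2-TZVP, +6.8 kcal/mol is the shift of the 4-chlorophenyl member's reaction energy and +8.4 kcal/mol that of the tert-butyl member's; the difference reads +1.6 kcal/mol at B3LYP-D3(BJ)/def2-SVP and +3.2 kcal/mol at B3LYP-D3(BJ)/def2-TZVP and so changes by 1.6 kcal/mol. The count for this class covers 490 pairs built from 505 reactions: 0.4 kcal/mol is the median size of a difference's change, 6.8 kcal/mol that of a reaction energy's shift; in eight pairs out of ten the change is 0.9 kcal/mol or less; for the 350 pairs that can be ranked at B3LYP-D3(BJ)/def2-SVP, the ranking at B3LYP-D3(BJ)/def2-TZVP is the same in 299, reversed in 1 and too close to call in 50; this pair was itself counted. For one more pair from the class, estimate the difference at B3LYP-D3(BJ)/def2-TZVP by the one at B3LYP-D3(BJ)/def2-SVP; eight times out of ten the two lie within 0.9 kcal/mol; of the 350 ranked pairs the ranking survives in 299; the 0.4 kcal/mol of a difference compares with 6.8 kcal/mol for a reaction energy on its own: at least double; whether either level is right in itself, these counts do not say. Carried over unchanged, this pair's difference would be off by 1.6 kcal/mol, outside the 0.9 kcal/mol allowed; the 4-chlorophenyl member stays the lower member, at B3LYP-D3(BJ)/def2-SVP and at B3LYP-D3(BJ)/def2-TZVP.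

How often such an estimate holds was counted on some computed cases of the class; for further cases it may hold less often.

With the geometries unchanged, a better level, ωB97M-V/def2-TZVP, gives reaction energies of -32.2 kcal/mol for the 4-chlorophenyl member and -29.5 kcal/mol for the tert-butyl member.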